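A: Given `c1ccc2cc(oc2c1)C(N[c:3]1[cH:6][c:8](c(cc1)NC(=O)c1c(cccc1)Cl)OC)=O.[CH3:4]>>[C:8]1(OC)=C(C=C[C:3]([C@H:6]1[CH3:4])NC(=O)c1oc2ccccc2c1)NC(=O)c1ccccc1Cl`, the forecaster thought of a methyl radical adding to the ring carbon C6.

B: In kind, the step is an attack of a small carbon radical at a carbon of a six-membered aromatic ring.

B: What would the energy balance be?

A: The forecaster reasoned that the ring would give up its aromatic character and that a new carbon-carbon sigma bond would more than repay it. The forecaster concluded that the step should be clearly exothermic and that its transition state should be early.

B: Against what yardstick?

A: The forecaster reasoned from addition to plain benzene, for the barrier and for the forming bond alike.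

B: And what would this ring's substituents change?

A: The forecaster pictured the unpaired electron of the adduct spread over C3, C8 and the ring carbon para to C6. It reasoned that the methoxy oxygen on C8 and the amide nitrogen on C3 would stabilise that radical through their lone pairs. That should bring the barrier slightly below benzene's and make the transition state slightly earlier.

B: Would anything pull the other way?

A: The forecaster thought polar help would be weak, since it pictured a mildly nucleophilic methyl radical meeting an electron-rich ring. The forecaster concluded that the barrier should lie slightly below benzene's and that C6-C4 should be slightly longer at the saddle point than for benzene.

B: Then what of the calculation?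

A: The neural network potential OrbMol v2 provided energies and geometries. Barriers count from the isolated molecules, as gas-phase electronic energy.

B: How do the two sides compare?

A: The step as drawn has a reaction energy that comes to -16.6 kcal/mol between the isolated, relaxed molecules of both sides.

B: And how high is the climb?

A: The calculation puts a 7.7 kcal/mol barrier on the addition at C6. The blind guess of 7.0 kcal/mol for the barrier lay 0.7 kcal/mol too low. The path was traced from a single starting conformer.

B: What of C6-C3 and C8-C6, both drawn single in the product?

A: The ring of the substrate shows C6-C3 of length 1.39 Å at the path's start and C8-C6 at 1.38 Å at the path's reactant end. Next come C6-C3 at 1.42 Å at the transition state and C8-C6 at 1.41 Å in the transition structure. The third picture gives C6-C3 of length 1.50 Å at the path's end and C8-C6 at 1.50 Å at the path's end.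

B: And the new bond itself?

A: The optimised structure shows a C6-C4 distance of 1.55 Å in the path's last minimum. Against that stands C6-C4 at 2.17 Å at the saddle. The forecast of 2.28 Å for C6-C4 proved 0.11 Å too long. The potential was trained to match ωB97M-V with def2-TZVPD. A correction fitted to DFT on similar steps raised the energy of the separated reactants by four tenths of a kcal/mol.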